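Which groups sit on or next to the reacting atoms in `Brc1ccc(/[CH:2]=[CH:8]/[CH2:9][O:4][C:1]#[N:3])cc1>>Brc1ccc([C@@H:2]([N:3]=[C:1]=[O:4])[CH:8]=[CH2:9])cc1`? C2 carries one hydrogen and a para-bromophenyl group. It is joined by a double bond, drawn trans, to C8, which carries one hydrogen. C8 is also bonded to C9, a methylene carbon that bears O4. O4 in turn bears the cyano group, in which C1 is triple-bonded to N3.

As drawn, from left to right, this step is a [3,3]-sigmatropic rearrangement of an allylic cyanate or thiocyanate to an isocyanate or isothiocyanate.

Which bonds break and which form? O4-C9 breaks, so C9 parts from the oxygen. N3-C2 forms, so the nitrogen of the cyano group becomes bonded to the carbon that carries the para-bromophenyl group.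

Which bonds change their order in the same step? C8-C2 drops to a single bond, and C9-C8 rises to a double bond. In the cyano end, N3-C1 drops to a double bond, and C1-O4 rises to a double bond.

Which atoms take part at the saddle point? The reacting atoms form a ring of six atoms there: C2, C8, C9, O4, C1 and N3.

What stays as it was? No bond to hydrogen changes, and the para-bromophenyl group stays on C2.

What is new in `[CH2:9]=[CH:8][C@H:2]([N:3]=[C:1]=[O:4])c1ccc(Br)cc1`? C2 now bears N3 and is a stereocentre, drawn with one configuration. C8 and C9 make up a vinyl group with a methylene end, and N3, C1 and O4 make up the isocyanate group.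

The geometries come from B3LYP-D3(BJ)/def2-SVP; the barriers, electronic energies in the gas phase, count from the reactant at its lowest located minimum.

The barrier of this step: 15.5 kcal/mol at B3LYP/def2-SVP; 13.0 kcal/mol at B3LYP-D3(BJ)/def2-SVP; the move, -2.5 kcal/mol.

For that change the class's median is -1.8 kcal/mol over 165 steps computed alike; eight of ten lie between -2.7 kcal/mol and -0.8 kcal/mol; this step lies inside that span.

The barrier at B3LYP/def2-SVP with the class's median added came within 1.0 kcal/mol of the barrier at B3LYP-D3(BJ)/def2-SVP in eight of ten or more of these steps: allow for as much on a next step of the class.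

On this step itself 15.5 kcal/mol with the median added gives 13.7 kcal/mol, 0.7 kcal/mol from the 13.0 kcal/mol at B3LYP-D3(BJ)/def2-SVP: within that allowance.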